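`N#C[C:4]#[N+:2][O-:8].CO/[CH:1]=[CH:9]/C#N`

The ring to keep in view has five atoms, in this order around it: C4, N2, O8, C9, C1. Three of them come from one molecule and two from the other. The whole reaction, with labels on the reacting atoms, is `N#C[C:4]#[N+:2][O-:8].CO/[CH:1]=[CH:9]/C#N>>CO[C@@H:1]1[C:4](C#N)=[N:2][O:8][C@H:9]1C#N`.

The three-atom unit belongs to the nitrile oxide `N#CC#[N+][O-]`, labelled `N#C[C:4]#[N+:2][O-:8]`. Its chain runs C4, N2, O8. C4 is triple-bonded to N2, N2 carries the formal positive charge, and O8 carries the formal negative one. C4 has a single substituent, a cyano group, and no hydrogen.

The two-atom unit is the double bond of the (E) alkene `CO/C=C/C#N`, labelled `CO/[CH:1]=[CH:9]/C#N`. Each alkene carbon has one hydrogen and one group: C1 bears a methoxy group, attached through its oxygen, and C9 bears a cyano group.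

Now the bonds. The C4-C1 bond forms at the carbon end of the nitrile oxide, and the O8-C9 bond forms at its oxygen end. In the same step, C4-N2 drops to a double bond and C1-C9 drops to a single bond. N2 and O8 stay joined, and the formal charges are gone from the drawn product. Nothing leaves: every atom of both molecules ends up in one ring compound.

That product is `CO[C@@H]1C(C#N)=NO[C@H]1C#N`, labelled `CO[C@@H:1]1[C:4](C#N)=[N:2][O:8][C@H:9]1C#N`, an isoxazoline: a five-membered ring of three carbons, one nitrogen and one oxygen. C4 keeps its cyano group and still has no hydrogen. C1 keeps the methoxy group and sits between C4 and C9. C9 keeps the second cyano group and is bonded to the ring oxygen, O8. C1 and C9 each hold one hydrogen, and both are drawn as stereocentres.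

33 reactions that we have computed ourselves make up a card of this reaction's class: each, as drawn, a 1,3-dipolar cycloaddition of a nitrile oxide to an alkene, each with a path that joins its two ends; all of them pair a nitrile oxide with an (E)-1,2-disubstituted alkene, and vary in the group on the nitrile oxide's carbon and in the (E) group on the beta carbon of the unsaturated nitrile. At ωB97M-V/def2-TZVP//B3LYP-D3(BJ)/def2-SVP in the gas phase, all energies are electronic; a barrier counts from the separated molecules. The card's median barrier is 14.0 kcal/mol, and eight of ten of its barriers lie between 10.8 kcal/mol and 21.3 kcal/mol. The card's test on itself: each member is left out in turn and given the median of the others; the mean absolute error is 4.5 kcal/mol, and 9% of the estimates lie within two kcal/mol. This reaction's own estimate, made without it, is 14.0 kcal/mol. Computed for this reaction itself, the barrier is 20.0 kcal/mol. Among the card's barriers this one lies inside the span that holds eight of ten. The estimate came out 6.0 kcal/mol too low, a miss larger than the card's mean error of 4.5 kcal/mol. At the saddle point, for C4-C1 the card's middle eight tenths run from 2.04 Å to 2.20 Å, the card's estimate is 2.14 Å, the calculated length 2.09 Å; for O8-C9 the card's middle eight tenths run from 2.25 Å to 2.45 Å, the card's estimate is 2.32 Å, the calculated length 2.30 Å. By how far its bonds have changed, this is an early transition state.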